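`N[CH:1]([CH:3]=[O:6])[CH:2](N)[CH3:4]`

Six atoms make up the ring in which the bonds change at the saddle point: O6, C3, C1, C2, C4 and H4. The reactant `N[CH:1]([CH:3]=[O:6])[CH:2](N)[CH3:4]` carries an aldehyde group, C3 and O6, on C1. C1 is joined to C2, and C2 bears the methyl group whose carbon is C4 and one of whose hydrogens is H4. Both C1 and C2 also bear an amino group, which stays where it is.

Reading round the ring, the changes can be taken from the drawn structures. O6-H4 forms. C4-H4 breaks. C1-C2 breaks, so the chain falls into two molecules. C2-C4 rises to a double bond. C1-C3 rises to a double bond. C3-O6 drops to a single bond. The products are the aminoenol `N/C=C\O` and the enamine `C=CN`.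

All stationary points of this step, the saddle point and the minima on both sides, were optimised at B3LYP-D3(BJ)/def2-SVP in the gas phase; every other level named below is a single point on those structures. Two questions are open. How high is the barrier for this fragmentation, and what does the step cost or return between its end points? And how does each number move when the level is changed?

On conventions, what follows is electronic energy at B3LYP-D3(BJ)/def2-SVP in the gas phase wherever nothing else is named, with each barrier counted from the minimum at the reactant end of the path. For the climb the calculation gives a 35.4 kcal/mol barrier in electronic energy above the minimum at the reactant end of the path at B3LYP-D3(BJ)/def2-SVP in the gas phase. Across the step it gives an 18.3 kcal/mol reaction energy in electronic energy between the minima at the two ends of the path at B3LYP-D3(BJ)/def2-SVP in the gas phase.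

The next level in order of name is the same one without its dispersion term. Here the calculation gives a 35.5 kcal/mol barrier in electronic energy above the minimum at the reactant end of the path at B3LYP/def2-SVP//B3LYP-D3(BJ)/def2-SVP in the gas phase, and a 17.1 kcal/mol reaction energy in electronic energy between the minima at the two ends of the path at B3LYP/def2-SVP//B3LYP-D3(BJ)/def2-SVP in the gas phase. As for the shift, set against B3LYP-D3(BJ)/def2-SVP, B3LYP/def2-SVP//B3LYP-D3(BJ)/def2-SVP moves the barrier, counted from the minimum at the reactant end of the path, by 0.1 kcal/mol, which counts as about the same, both in electronic energy in the gas phase.

The remaining level differs in both its parts. For the end points the calculation gives a 19.3 kcal/mol reaction energy in electronic energy between the minima at the two ends of the path at M06-2X/def2-TZVP//B3LYP-D3(BJ)/def2-SVP in the gas phase. For the climb it gives a 44.8 kcal/mol barrier in electronic energy above the minimum at the reactant end of the path at M06-2X/def2-TZVP//B3LYP-D3(BJ)/def2-SVP in the gas phase. As for the shift, set against B3LYP-D3(BJ)/def2-SVP, M06-2X/def2-TZVP//B3LYP-D3(BJ)/def2-SVP raises the barrier, counted from the minimum at the reactant end of the path, by 9.4 kcal/mol, both in electronic energy in the gas phase.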